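Reading the drawing: in `C[n:4]1[n:8][c:5](-c2ccc([N+](=O)[O-])cc2)[o:9][c:2]1=O>>C[N-:4][N+:8]#[C:5]c1ccc([N+](=O)[O-])cc1.O=[C:2]=[O:9]` a methyl group sits on N4, a para-nitrophenyl group sits on C5, and C2 carries a carbonyl oxygen outside the ring.

The step drawn here, read from left to right, is a loss of carbon dioxide from a 1,3,4-oxadiazol-2(3H)-one to a nitrile imine.

The reactant is a five-membered ring holding two neighbouring nitrogens, one oxygen and two carbons, with no formal charge on any ring atom. Written out with localised bonds, N4 is bonded to N8, N8 to C5 by a double bond, C5 to O9, O9 to C2, and C2 back to N4. No hydrogen sits on any of these five atoms: N4 has its methyl group, C5 its aryl group, C2 its carbonyl oxygen. The nitro group stands para to the ring bond to C5 on the aryl ring.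

Two ring bonds break: C5-O9 is lost and N4-C2 is lost. No bond appears between atoms that were apart in the reactant. One product is carbon dioxide, built from C2, its carbonyl oxygen and O9; C2-O9 rises to a double bond. The other product is the open-chain nitrile imine. In it the aryl group stands on C5, C5-N8 is a triple bond, N8 is bonded to N4, and the methyl group stays on N4. N8 bears a formal positive charge and N4 a formal negative charge. C5 has two neighbours on the product side, the aryl carbon and N8, and N4 has two as well, the methyl carbon and N8.

By reaction energy is meant the difference between the separate, relaxed molecules of the two sides; the comparison is of electronic energies in the gas phase; the geometries come from B3LYP-D3(BJ)/def2-SVP and stay the same at both levels.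

At B3LYP-D3(BJ)/def2-SVP this step's reaction energy is 48.8 kcal/mol; at ωB97M-V/def2-TZVP it is 54.2 kcal/mol, a shift of +5.4 kcal/mol.

Within the class, over 111 counted steps, the same change of level shifts the reaction energy by +4.0 kcal/mol in the median, by +3.3 kcal/mol to +4.9 kcal/mol in eight of ten; this step is among those counted and lies over that span.

For a further step in this class, the estimate of the reaction energy at ωB97M-V/def2-TZVP is the value at B3LYP-D3(BJ)/def2-SVP plus 4.0 kcal/mol, give or take 0.9 kcal/mol (how far that span reaches from its median); that margin is on the change of level alone.

Applied to this step, the rule turns 48.8 kcal/mol into 52.8 kcal/mol (plus 4.0 kcal/mol), against 54.2 kcal/mol at ωB97M-V/def2-TZVP; the two values lie 1.4 kcal/mol apart, outside the margin.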